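`COC(=O)c1ccc(/[N:8]=[CH:4]/[O:9][C:7](C)=O)cc1>>COC(=O)c1ccc([N:8]([CH:4]=[O:9])[C:7](C)=O)cc1`

`CC(C)/[N:8]=[CH:4]/[O:9][C:7](C)=O>>CC(C)[N:8]([C:7](C)=O)[CH:4]=[O:9]`

The two reactions drawn here belong to one class: read from left to right, each is a Mumm rearrangement.

The single change between the two structures is the group on N8: a benzene ring in the 4-(methoxycarbonyl)phenyl member, an isopropyl group in the isopropyl member. In the 4-(methoxycarbonyl)phenyl member, N8 is bonded directly to a ring carbon, and a methyl ester stands on the ring carbon opposite it, in the para position. In the isopropyl member, N8 is bonded to the central carbon of the isopropyl group, which carries two methyl groups and one hydrogen. The rest of the two reactants is identical. N8 is double-bonded to C4, C4 carries one hydrogen and O9, and O9 is bonded to C7, the carbonyl carbon of an acetyl group. Each reaction is one molecule rearranging, with nothing added and nothing lost. In both members the acetyl group passes from oxygen to nitrogen: the N8-C7 bond forms and the O9-C7 bond breaks. C4-O9 rises to a double bond, and C4-N8 drops to a single bond. The changed group stands directly on N8, an atom that gains a bond to C7, and its own bond to N8 stays in place. Each product is an imide: N8 carries the changed group, the acetyl group and a formyl group built from C4 and O9.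

The zero of both barriers is the reactant at its lowest located minimum; one set of geometries, from B3LYP-D3(BJ)/def2-SVP, serves both levels; which barrier is the lower is said only for gaps over 1.0 kcal/mol; the kind of energy and the medium stay the same throughout: electronic energy, in the gas phase.

At B3LYP/def2-SVP the barrier is 24.3 kcal/mol for the 4-(methoxycarbonyl)phenyl member and 25.6 kcal/mol for the isopropyl member: the two lie 1.3 kcal/mol apart, and the 4-(methoxycarbonyl)phenyl member has the lower barrier.

The 4-(methoxycarbonyl)phenyl member's barrier stands at 22.3 kcal/mol and the isopropyl member's at 23.5 kcal/mol at B3LYP-D3(BJ)/def2-SVP: the two lie 1.2 kcal/mol apart, and the 4-(methoxycarbonyl)phenyl member has the lower barrier.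

The change from B3LYP/def2-SVP to B3LYP-D3(BJ)/def2-SVP moves the 4-(methoxycarbonyl)phenyl member's barrier by -2.0 kcal/mol and the isopropyl member's by -2.1 kcal/mol; with its sign, as the isopropyl member's barrier less the 4-(methoxycarbonyl)phenyl member's, the gap reads +1.3 kcal/mol and then +1.2 kcal/mol: a move of 0.1 kcal/mol.

With 136 pairs of 109 reactions of this class counted, a gap moves by 0.6 kcal/mol in the median where a barrier moves by 1.3 kcal/mol (sizes alone), and by 1.4 kcal/mol or less in eight pairs of ten; counted over the 92 pairs whose gap is called at B3LYP/def2-SVP: the same order at B3LYP-D3(BJ)/def2-SVP in 67, the other order in none, too close to call in 25; this pair is among those counted.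

With a further pair of the class in view, the gap at B3LYP/def2-SVP carries over to B3LYP-D3(BJ)/def2-SVP as it is, within 1.4 kcal/mol in eight cases of ten; the barriers themselves move at least twice as far: 1.3 kcal/mol in the median against 0.6 kcal/mol; these numbers are on the change of level alone, not on how true either level is.

Worked on this pair: a move of 0.1 kcal/mol, within the 1.4 kcal/mol that eight of ten keep; the 4-(methoxycarbonyl)phenyl member has the lower barrier at B3LYP/def2-SVP and at B3LYP-D3(BJ)/def2-SVP alike: the order holds.

How often such an estimate holds was counted on some computed cases of the class; for further cases it may hold less often.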